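The step as drawn is `CC(C)n1cc(-c2[c:4](nc3ccccc3n2)[Cl:1])c2c1ccc(Br)c2.C1CCC[NH:5]1>>c1(c2c(n(C(C)C)c1)ccc(c2)Br)-c1nc2ccccc2n[c:4]1[NH+:5]1CCCC1.[Cl-:1]`. In the substrate, C4 is a ring carbon that bears Cl1. Its ring is a six-membered ring with two nitrogens, fused to a benzene ring. One neighbour of C4 is a ring nitrogen. The other is a ring carbon carrying an indole unit, which has an isopropyl group on its nitrogen and a bromine on its benzene ring. The pyrrolidine is a five-membered ring. N5 sits in it between two methylene groups and bears one hydrogen.

Which bonds change? C4-N5 forms and C4-Cl1 breaks. In the product, N5 keeps its hydrogen and carries a formal positive charge, and Cl1 is a chloride anion. The drawing shows an attack by a neutral amine on a heteroaryl carbon that carries chlorine.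

How long are these two bonds at the saddle point? The optimised structure has 1.81 Å for C4-N5 and 1.91 Å for C4-Cl1 at the transition state. The structures on either side carry C4-Cl1 measuring 1.74 Å at the reactant end of the path and C4-N5 measuring 1.47 Å at the product end.

Bond orders (Wiberg) and charges stem from GFN2-xTB. How far has each bond changed at the saddle point? The calculation puts C4-N5 with a bond order of 0.50 in the transition structure, beside C4-Cl1 with a bond order of 0.75.

Which partner gives up charge? The pyrrolidine has given up charge at the saddle point, and the substrate has taken up charge at the transition state.

How high is the step? Barriers start from the complex of both partners, as gas-phase electronic energy, unless noted. Both geometries and energies were computed with OrbMol v2 (a neural network potential). The computed step has a 20.7 kcal/mol barrier. The barrier rests on one initial conformer.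

Where does the step finish? It comes out with a reaction energy of -14.6 kcal/mol, from one end of the path to the other, with the products together as an ion pair. The potential stands in for ωB97M-V/def2-TZVPD. The energy of the saddle point was lowered by three tenths of a kcal/mol, a shift fitted to DFT on steps of this kind.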